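Notes to self on the vinyl shift in `[H]/[N:6]=[C:5](O)/[N:3]=[C:7](/N)[CH:1]=C`. What sits where, read off the drawing. C1 is the inner carbon of a vinyl group and is bonded to C7. C7 also carries an amino group and is double-bonded to N3. N3 is singly bonded to C5, which bears a hydroxyl group and is double-bonded to N6. N6 is an imine nitrogen with one hydrogen. The chain therefore runs N6, C5, N3, C7, with C1 hanging on the C7 end.

The product is `C=[CH:1][NH:6]/[C:5](O)=[N:3]\[C-:7]=[NH2+]`. Comparing the two drawings, C1-N6 forms and C7-C1 breaks, so the vinyl group moves from carbon to nitrogen. In the same step C5-N6 and N3-C7 drop to single bonds, and C5-N3 and the bond from C7 to the amino nitrogen rise to double bonds. C7 is left with only N3 and the amino nitrogen as neighbours, and the drawing gives it a formal negative charge next to a positive amino nitrogen. At the transition state the reacting atoms make a ring of five atoms.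

What one would expect from the structures alone. The forecaster reasoned that a carbon left with just two neighbours makes a costly product. It reasoned that such a product should push the transition state toward the product side and should make the barrier very tall. The forecaster pictured the lone pair on N6 attacking C1 as the opening move. It reasoned that cleavage at C7 would wait, since breaking that bond unassisted would create the bare carbon with nothing to compensate. From this the forecaster expected the path to run in two stages through one transition state, with ring closure and then cleavage.

Now the calculated path, from the reactant end. Conventions, once: barriers are counted from the minimum at the reactant end of the path; unless something else is named they are given in electronic energy, in the gas phase, at B3LYP-D3(BJ)/def2-SVP; the charges are IAO charges and the bond orders are of Wiberg's kind, in the IAO basis.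

The thing to look at in the middle of the stretch is how the five-atom ring holds C1 between its two partners: 50% into the stretch of the path in which the bonds change, the electronic energy at B3LYP-D3(BJ)/def2-SVP in the gas phase stands at 47.9 kcal/mol above the minimum at the reactant end of the path; C1-N6 is 1.51 Å long (bond order 0.86), C7-C1 is 1.75 Å long (0.72).

Where is the top of the climb? For the path's own level the calculation gives a barrier in electronic energy above the minimum at the reactant end of the path at B3LYP-D3(BJ)/def2-SVP in the gas phase that comes to 50.1 kcal/mol. Single points on the same geometries yield a barrier in electronic energy above the minimum at the reactant end of the path at ωB97M-V/def2-TZVP//B3LYP-D3(BJ)/def2-SVP in the gas phase that comes to 51.6 kcal/mol. On the height: the blind forecast of 52.0 kcal/mol for the barrier in electronic energy above the minimum at the reactant end of the path at B3LYP-D3(BJ)/def2-SVP in the gas phase came out 1.9 kcal/mol too high, which counts as a hit.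

Its place on the path comes next. The blind forecast that the transition state would be late holds: judged by how far the bond changes have come, the transition state is late.

Beyond the top, look at the distance between C1 and its old partner C7, and at the energy that remains: 75% into the stretch of the path in which the bonds change, the electronic energy at B3LYP-D3(BJ)/def2-SVP in the gas phase stands at 45.5 kcal/mol above the minimum at the reactant end of the path; C1-N6 is 1.45 Å long (bond order 0.97), C7-C1 is 2.31 Å long (0.20).

Do the two bonds at C1 change one after the other? As for the sequence, the blind forecast that C1-N6 would change before C7-C1 along the path holds: along the path C7-C1 lags behind C1-N6.

That leaves the overall shape of the path, where the forecast that the path would run in two stages does not hold: along the path the bonds change in one stage.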